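Two aryl groups flank the reacting atoms in `Fc1ccc([C:1](=[CH2:8])[N-:5][N+:7]#[C:6]c2ccccc2)cc1>>Fc1ccc([C:1]2=[N:5][N:7]=[C:6](c3ccccc3)[CH2:8]2)cc1`: a para-fluorophenyl group sits on C1 and an unsubstituted phenyl group sits on C6. The step drawn here, read from left to right, is a 1,5-electrocyclisation of an N-vinyl nitrile imine. The reactant is an open chain of five heavy atoms, C8, C1, N5, N7 and C6, with the two aryl groups as its only substituents. C8 is a methylene end, carrying two hydrogen atoms and no other group, and it is doubly bonded to C1. C1 has three neighbours: C8, N5 and the fluorinated ring. N5 carries a formal negative charge and is singly bonded to both C1 and N7. N7 carries a formal positive charge and is triply bonded to C6. C6 has two neighbours as drawn, N7 and its phenyl group. The two ends of the chain are therefore both carbon atoms, C8 at one end and C6 at the other. Reactant and product are isomers: no atom leaves and none enters. One bond forms, C6-C8, joining the two ends of the chain, and no bond breaks. The remaining changes are changes of order. N5-C1 rises to a double bond. C6-N7 drops from a triple to a double bond. C1-C8 drops to a single bond. The product is a neutral five-membered ring in which C8 is a methylene group between C1 and C6, and C1 and C6 each bear their aryl group and a double bond to nitrogen. Both barriers are electronic energies in the gas phase, counted from the reactant at its lowest located minimum, on geometries from B3LYP-D3(BJ)/def2-SVP. Between B3LYP-D3(BJ)/def2-SVP and B3LYP-D3(BJ)/def2-TZVP this step's barrier moves by -1.1 kcal/mol: from 15.8 kcal/mol to 14.7 kcal/mol. Of its class 52 steps are computed alike: for them that move has a median of -1.1 kcal/mol, and eight of ten lie between -1.4 kcal/mol and -0.9 kcal/mol: this step lies inside that span. In eight of ten or more of these steps the class's median, added to the barrier at B3LYP-D3(BJ)/def2-SVP, gave the barrier at B3LYP-D3(BJ)/def2-TZVP to within 0.3 kcal/mol: on a next step of the class computed alike allow for that much. For this step the sum is 14.7 kcal/mol and the barrier at B3LYP-D3(BJ)/def2-TZVP 14.7 kcal/mol: 0.0 kcal/mol apart, within the allowance; taken as it is, the barrier at B3LYP-D3(BJ)/def2-SVP misses that at B3LYP-D3(BJ)/def2-TZVP by 1.1 kcal/mol; this step is itself among the 52 steps counted.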